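`CC(C)(C)[C@@H:1]([CH:6]=[CH2:5])[O:9][C:8](C(F)(F)F)=[NH:3]`

A tert-butyl group sits on C1 and a trifluoromethyl group on C8 in the step `CC(C)(C)[C@@H:1]([CH:6]=[CH2:5])[O:9][C:8](C(F)(F)F)=[NH:3]>>CC(C)(C)/[CH:1]=[CH:6]\[CH2:5][NH:3][C:8](C(F)(F)F)=[O:9]`. As drawn, from left to right, this step is a [3,3]-sigmatropic rearrangement of an allylic imidate to an amide (the Overman type). The reactant is an imidate: C8 carries O9 by a single bond and N3 by a double bond, and N3 bears one hydrogen. O9 links C8 to C1, a stereocentre that also bears one hydrogen and a vinyl group, with C6 as its inner carbon and C5 as its terminal methylene. In the product, N3 is joined to C5 and C8 and keeps its hydrogen, and C8 is the carbonyl carbon of the amide. N3-C5 forms and O9-C1 breaks. C8-O9 rises to a double bond, and N3-C8 drops to a single bond. C1-C6 rises to a double bond, and C6-C5 drops to a single bond. The double bond between C1 and C6 is drawn cis, with the tert-butyl group and C5 on the same side. C1 is no longer a stereocentre in the product.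

No structure was relaxed in a solvent model: each such model acts on the gas-phase geometries as they are; as its zero a barrier has the reactant at its lowest located minimum; the barriers told here are electronic energies, all at B3LYP-D3(BJ)/def2-SVP. This step's barrier is 33.0 kcal/mol in the gas phase and 31.6 kcal/mol in a conductor-like polarizable continuum model of acetonitrile, and the shift is -1.4 kcal/mol. Across the 395 steps counted in this class, eight of ten shifts lie from -3.3 kcal/mol to -0.4 kcal/mol, around a median of -1.9 kcal/mol; this step belongs to those counted and lies within that span. Should a further step of the class come up, the barrier in the gas phase less 1.9 kcal/mol serves as the estimate of the one in the conductor-like model of acetonitrile, in most cases within 1.5 kcal/mol, the span's greatest distance from the median; the margin speaks of the shift alone and leaves open whether the continuum model is right; with 1.5 kcal/mol of margin on 1.9 kcal/mol, eight cases of ten share the sign of the shift, while its size runs from -3.3 kcal/mol to -0.4 kcal/mol. Worked through for this step, 33.0 kcal/mol less 1.9 kcal/mol equals 31.1 kcal/mol, and the calculation in the conductor-like model of acetonitrile has 31.6 kcal/mol; the gap, 0.5 kcal/mol, lies inside the margin; with nothing taken off the gap would be 1.4 kcal/mol.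

How often such an estimate holds was counted on some computed cases of the class; for further cases it may hold less often.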